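In the drawn reaction `C/[N+:2]([O-:8])=[CH:4]/c1ccccc1Cl.C[C:5]#[C:6]C(F)(F)F>>C[N:2]1[O:8][C:6](C(F)(F)F)=[C:5](C)[C@@H:4]1c1ccccc1Cl`, C4 of the nitrone bears a chlorophenyl ring, C5 of the alkyne bears a methyl group and C6 bears the trifluoromethyl group. N2, bonded to both C4 and O8, carries a methyl group of its own. Two bonds form, C4-C5 and O8-C6, and the product `CC1=C(C(F)(F)F)ON(C)[C@H]1c1ccccc1Cl` contains a ring of five atoms. The second member, `C/[N+:2]([O-:8])=[CH:4]/c1ccccc1Cl.CS[C:6]#[C:5]C>>CS[C:6]1=[C:5](C)[C@@H:4](c2ccccc2Cl)[N:2](C)[O:8]1`, keeps all of this except the group on C6: its alkyne `CC#CSC` has a methylthio group there, bound through sulfur. The one change sits directly on an atom that gains a bond, the carbon that O8 attacks.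

From the structures one would expect the barrier to depend on how well the filled orbital of the nitrone meets the empty orbital of the alkyne. The forecaster reasoned that the trifluoromethyl group would pull that empty orbital down and tighten the match. It expected a poorer acceptor from the methylthio alkyne, since sulfur should donate its lone pair into the triple bond and do little for the empty orbital. The forecaster judged that oxygen landing on the carbon with the trifluoromethyl group would blunt part of that gain. It concluded that the trifluoromethyl member should have the lower barrier, with a narrow gap between the members.

Unless something else is named, an energy here is an electronic energy at ωB97M-V/def2-TZVP on geometries from B3LYP-D3(BJ)/def2-SVP in the gas phase and a barrier is counted from the separated molecules. The blind forecast that the trifluoromethyl member would have the lower barrier holds: the barrier in electronic energy above the separated molecules at ωB97M-V/def2-TZVP//B3LYP-D3(BJ)/def2-SVP in the gas phase for the trifluoromethyl member, 12.8 kcal/mol, is lower than that for the methylthio member, 16.1 kcal/mol. On the size of the difference, the blind forecast of 2.5 kcal/mol for the gap by which the trifluoromethyl member would lie below the other, both barriers taken in electronic energy above the separated molecules at ωB97M-V/def2-TZVP//B3LYP-D3(BJ)/def2-SVP in the gas phase, came out 0.8 kcal/mol too small, which counts as a hit. With the methylthio group on C6, the barrier in electronic energy above the separated molecules at ωB97M-V/def2-TZVP//B3LYP-D3(BJ)/def2-SVP in the gas phase of the methylthio member lies 3.3 kcal/mol above that of the trifluoromethyl member.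

In both members the reacting atoms form a ring of five atoms at the transition state. Bond orders are Wiberg bond orders in the IAO basis and charges are IAO charges, at B3LYP-D3(BJ)/def2-SVP. The transition state is early in both members, and the two members are about the same in the mean share of their change in bond order that the two forming bonds have made and the charge on C4, all at the transition state. The bond to ask about next is O8-C6, which closes onto the carbon bearing the changed group. At that carbon, the charge on C6 at the transition state of the trifluoromethyl member, -0.07 e, is more positive than that at the transition state of the methylthio member, -0.18 e. At the other end of the same bond, the charge on O8 at the transition state of the methylthio member, -0.43 e, is more negative than that at the transition state of the trifluoromethyl member, -0.40 e. Turning to the other new bond, C4-C5, and to the atom with the methyl group, the charge on C5 at the transition state of the methylthio member, -0.09 e, is more negative than that at the transition state of the trifluoromethyl member, -0.04 e. For the evenness with which the two forming bonds change, the synchronicity at the transition state of the trifluoromethyl member, 0.99, is larger than that at the transition state of the methylthio member, 0.89. Where the step ends, the reaction energy in electronic energy between the separate, relaxed molecules of the two sides at ωB97M-V/def2-TZVP//B3LYP-D3(BJ)/def2-SVP in the gas phase for the trifluoromethyl member, -47.9 kcal/mol, and that for the methylthio member, -47.8 kcal/mol, are about the same.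

Does the charge on C5 at the transition state go along with the barrier here?

In this pair the lower barrier in electronic energy above the separated molecules at ωB97M-V/def2-TZVP//B3LYP-D3(BJ)/def2-SVP in the gas phase goes with the less negative charge on C5 at the transition state.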